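Bonds to make and rework, read straight off `C=C[C:9]([CH:5]=[CH2:1])=[O:8].C1C[CH:3]=[CH:7]O1>>C=C[C:9]1=[CH:5][CH2:1][C@H:7]2OCC[C@H:3]2[O:8]1`: C1-C7 and O8-C3 form, and four existing bonds change order. The step drawn here, read from left to right, is a hetero-Diels-Alder reaction of a heterodiene with an alkene.

The heterodiene is the divinyl ketone `C=C[C:9](=[O:8])[CH:5]=[CH2:1]`: a carbonyl carbon C9 carrying O8 and two vinyl groups. One vinyl group, made of C5 and its methylene end C1, takes part. The other stays untouched on C9, an onlooker in this step. So the reacting stretch of four atoms runs O8, C9, C5, C1, with O8 and C1 as its two ends.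

The alkene is the dihydrofuran `[CH:3]1=[CH:7]OCC1`, a five-membered ring holding one oxygen, two methylene groups and the double bond C7-C3. C7 is bonded directly to the ring oxygen, and C3 is bonded to a ring methylene group. Each of the two alkene carbons bears one hydrogen.

Pairing of the ends: the methylene end C1 bonds to C7, the alkene carbon on the ring oxygen, and O8 bonds to C3. In the same step C5-C9 rises to a double bond, while C1-C5, C9-O8 and C7-C3 each drop to a single bond. At the saddle point the reacting atoms form a ring of six atoms, and the transition state is endo.

New in the product `C=C[C:9]1=[CH:5][CH2:1][C@H:7]2OCC[C@H:3]2[O:8]1` is a six-membered ring of one oxygen and five carbons, fused to the original five-membered ring through C7-C3. C7 now bears C1 as well as the ring oxygen, C3 bears O8, and both are drawn as stereocentres. C9 keeps its vinyl group.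

Electronic energies in the gas phase, barriers from the separated molecules; both levels on geometries from B3LYP-D3(BJ)/def2-SVP. From B3LYP/def2-SVP to B3LYP-D3(BJ)/def2-SVP this step's barrier goes from 25.8 kcal/mol to 17.0 kcal/mol: by -8.8 kcal/mol. Of its class 153 steps are computed alike: for them that move has a median of -7.4 kcal/mol, and eight of ten lie between -8.5 kcal/mol and -6.5 kcal/mol: this step lies under the lower end of that span. For a next step of this class computed alike: add the class's median to the barrier at B3LYP/def2-SVP and allow for 1.1 kcal/mol: in eight of ten or more of these steps the sum lay that near the barrier at B3LYP-D3(BJ)/def2-SVP. On this step itself 25.8 kcal/mol with the median added gives 18.4 kcal/mol, 1.4 kcal/mol from the 17.0 kcal/mol at B3LYP-D3(BJ)/def2-SVP: outside that allowance; taken as it is, the barrier at B3LYP/def2-SVP misses that at B3LYP-D3(BJ)/def2-SVP by 8.8 kcal/mol; this step is itself among the 153 steps counted.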